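`C[Si](C)(C)O[C:6](=[CH:4]/[CH:11]=[CH2:10])/[CH:7]=[CH:2]\[CH3:5]`

Which of two hydrogen shifts open to one silyloxy triene has the lower barrier, and how do the two transition states differ?

As drawn, `C=C/[CH:4]=[C:6](O[Si](C)(C)C)\[CH:7]=[CH:2]/[CH3:5]` carries the trimethylsilyloxy group on C6, the middle carbon of the chain. C6 is double-bonded to C4 and singly bonded to C7. The methyl carbon C5, which holds the migrating hydrogen H5, sits on C2, and C2 is double-bonded to C7. A vinyl group stands on C4; the labels of the second path call its carbons C11 and, at the terminal methylene, C10. Both paths start from this one structure, and on both H5-C5 breaks. They part at the carbon that receives H5: C4, the neighbour of C6, or C10, the end of the chain.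

On the one-five path, H5-C4 forms. C5-C2 and C7-C6 rise to a double bond, while C2-C7 and C6-C4 drop to a single bond. The product drawn is `[CH2:5]=[CH:2]/[CH:7]=[C:6](\[CH2:4]C=C)O[Si](C)(C)C`, a diene with an allyl group on C6.

On the one-seven path, H5-C10 forms. C5-C2, C7-C6 and C4-C11 rise to a double bond, while C2-C7, C6-C4 and C11-C10 drop to a single bond. The product drawn, `C=C/C=C(\C=C/C)O[Si](C)(C)C`, is the same triene as the reactant, with the roles of its two ends exchanged.

From these structures, the forecaster reasoned that the one-five shift would place the hydrogen on an internal carbon of the conjugated system. It argued that this would break the triene conjugation, and that the transition state would already feel part of that loss. It thought that the one-seven shift would keep the hydrogen moving between termini and would leave a conjugated triene behind. The forecaster judged that a delocalised array would stabilise that transition state. The forecaster expected that the one-seven shift would have the lower barrier, and it guessed how wide the gap would be.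

Energies are given in electronic energy at ωB97M-V/def2-TZVP//B3LYP-D3(BJ)/def2-SVP in the gas phase, unless something else is named, and a barrier is counted from the reactant at its lowest located minimum. As to the two barriers, the blind forecast that the one-seven hydrogen shift to EZ-alkenes path would have the lower barrier holds: the barrier in electronic energy above the reactant at its lowest located minimum at ωB97M-V/def2-TZVP//B3LYP-D3(BJ)/def2-SVP in the gas phase on the one-five hydrogen shift to E-alkene path, 40.4 kcal/mol, is higher than that on the one-seven hydrogen shift to EZ-alkenes path, 27.9 kcal/mol. The blind forecast of 7.0 kcal/mol for the gap by which the one-seven hydrogen shift to EZ-alkenes path would lie below the other, both barriers taken in electronic energy above the reactant at its lowest located minimum at ωB97M-V/def2-TZVP//B3LYP-D3(BJ)/def2-SVP in the gas phase, came out 5.5 kcal/mol too small.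

Taken path against path, the barrier in electronic energy above the reactant at its lowest located minimum at ωB97M-V/def2-TZVP//B3LYP-D3(BJ)/def2-SVP in the gas phase of the one-seven hydrogen shift to EZ-alkenes path lies 12.5 kcal/mol below that of the one-five hydrogen shift to E-alkene path, and the one-seven hydrogen shift to EZ-alkenes path is favoured over the one-five hydrogen shift to E-alkene path, of the paths computed.

What then sets the two transition states apart? For the bonds and charges there, the bond orders are of Wiberg's kind, in the IAO basis and the charges are IAO charges, at B3LYP-D3(BJ)/def2-SVP. The transition state is central in both paths. In the calculation, the two paths are about the same in the mean share of their change in bond order that the two forming and breaking bonds have made, the charge on H5, the charge on C5 and the synchronicity, all at the transition state. On the second path, H5-C5 and H5-C10 are about equally far along at the transition state of the one-seven hydrogen shift to EZ-alkenes path.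

The carbons that take up H5 are different atoms on the two paths, and the calculation has C4 with a charge of -0.27 e at the transition state of the one-five hydrogen shift to E-alkene path beside C10 with a charge of -0.35 e at the transition state of the one-seven hydrogen shift to EZ-alkenes path. Turning to the products, the reaction energy in electronic energy between the separate, relaxed molecules of the two sides at ωB97M-V/def2-TZVP//B3LYP-D3(BJ)/def2-SVP in the gas phase on the one-five hydrogen shift to E-alkene path, 2.6 kcal/mol, is higher than that on the one-seven hydrogen shift to EZ-alkenes path, 0.0 kcal/mol. Last, from the level of the geometries themselves, the barrier in electronic energy above the reactant at its lowest located minimum at B3LYP-D3(BJ)/def2-SVP in the gas phase on the one-five hydrogen shift to E-alkene path, 38.6 kcal/mol, is higher than that on the one-seven hydrogen shift to EZ-alkenes path, 22.3 kcal/mol.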